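The reactant `C[C:6](=O)[C:8](C)(C)N=[C:3]=[O:1]` has one carbon, C8, that bears two methyl groups, an acetyl group through its carbonyl carbon C6, and the nitrogen of an isocyanate group, whose central carbon C3 is doubly bonded to that nitrogen and to the terminal oxygen O1. The step as drawn is `C[C:6](=O)[C:8](C)(C)N=[C:3]=[O:1]>>C[C:6](=O)[O:1][C:3]1=N[C:8]1(C)C`. A carbon-carbon bond forms, a carbon-oxygen bond forms, a carbon-carbon bond breaks and a carbon-oxygen double bond becomes a single bond: this step and the other members of its class, steps that start from one molecule, taken from two public data sets and computed anew, share this pattern of bonds. The class takes in which changing bonds share an atom and leaves out all else in a structure; in size the members go up to 10 non-hydrogen atoms. In the reactant, C6 and O1 stand apart, linked only through the chain of C8, the nitrogen and C3. C6 carries a methyl group and its own carbonyl oxygen. C8-C6 breaks, and C6-O1 forms as a new bond, which transfers the acetyl group from C8 onto O1. C8-C3 forms as a new bond between the two carbons that the nitrogen already joins, and C3-O1 drops to a single bond. At the saddle point, the reacting atoms C8, C3, O1 and C6 form a ring of four atoms. New in the product `C[C:6](=O)[O:1][C:3]1=N[C:8]1(C)C` is a three-membered ring of C3, C8 and the nitrogen, in which C3 bears O1 of an ester group with C6 as its carbonyl carbon, and C8 bears two methyl groups beside its two ring bonds. Both barriers are electronic energies in the gas phase, counted from the minimum at the reactant end of the path, on geometries from B3LYP-D3(BJ)/def2-SVP. This step's barrier reads 81.0 kcal/mol at B3LYP/def2-SVP and 80.0 kcal/mol at B3LYP-D3(BJ)/def2-SVP, a move by -1.0 kcal/mol. Of its class 119 steps are computed alike: for them that move has a median of -0.1 kcal/mol, and eight of ten lie between -1.0 kcal/mol and +0.4 kcal/mol: this step lies at the lower edge of that span. The class's median move is small, -0.1 kcal/mol, so it is the allowance that counts; what carries over to a next step computed alike is the barrier at B3LYP/def2-SVP plus the class's median, with an allowance of 0.9 kcal/mol, as an estimate of the barrier at B3LYP-D3(BJ)/def2-SVP: of the steps counted, eight of ten or more bear that out. This step's own barriers, 81.0 kcal/mol at B3LYP/def2-SVP and 80.0 kcal/mol at B3LYP-D3(BJ)/def2-SVP, differ by 1.0 kcal/mol; once the median is added the distance is 0.9 kcal/mol (the sum: 80.9 kcal/mol): within the allowance. This step is one of the 119 steps counted.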